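The groups at the reacting atoms can be read straight from `C[C:7]#[N+:2][CH2-:6].C[C:9]#[C:4]Br>>C[C:7]1=[N:2][CH2:6][C:4](Br)=[C:9]1C`: a methyl group stands on C7 of the nitrile ylide and another on C9 of the alkyne, a bromine atom stands on C4, and C6 is a methylene end with two hydrogens. The step drawn here, read from left to right, is a 1,3-dipolar cycloaddition of a nitrile ylide to an alkyne. The nitrile ylide `C[C:7]#[N+:2][CH2-:6]` has a chain of three atoms, C7, N2 and C6, that carries the reaction. C7 is joined to N2 by a triple bond, and N2 bears the formal positive charge. C6 is joined to N2 by a single bond and bears the formal negative charge, so the molecule as a whole is neutral. The two termini of this chain, C7 and C6, are the atoms that take up new bonds. The alkyne `C[C:9]#[C:4]Br` offers C9 and C4, joined by a triple bond. Its two carbons differ as drawn: C9 bears the methyl group, C4 the bromine atom, and neither bears a hydrogen. Two bonds form, C7-C9 and C6-C4. The carbon of the ylide that bears a methyl group thus pairs with the methyl-bearing carbon of the alkyne, and the methylene end pairs with the carbon that bears bromine. The product `C[C:7]1=[N:2][CH2:6][C:4](Br)=[C:9]1C` is a neutral five-membered ring closed by these two new bonds, with nitrogen as its one heteroatom. In it, C9-C4 is a double bond, N2 is doubly bonded to C7, and C6 is a ring methylene group between N2 and C4. Barriers from the separated molecules, in electronic energy, in the gas phase, on geometries optimised at B3LYP-D3(BJ)/def2-SVP. 6.5 kcal/mol at B3LYP-D3(BJ)/def2-SVP, 8.9 kcal/mol at ωB97M-V/def2-TZVP: this step's barrier moves by +2.4 kcal/mol between the two. In its class, 31 steps computed alike, the same change comes to +3.0 kcal/mol in the median and to between +2.4 kcal/mol and +4.9 kcal/mol in eight of ten: this step lies at the lower edge of that span. In eight of ten or more of these steps the class's median, added to the barrier at B3LYP-D3(BJ)/def2-SVP, gave the barrier at ωB97M-V/def2-TZVP to within 1.9 kcal/mol: on a next step of the class computed alike allow for that much. This step's own sum, 9.5 kcal/mol, misses its barrier at ωB97M-V/def2-TZVP by 0.6 kcal/mol: within the allowance; without the median added the miss is 2.4 kcal/mol; this step is one of the 31 steps counted.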